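`C[C:2]1=[C:7](C(F)(F)F)[C@H:6]2[C:3](=O)[O:1][C@@H:9]1[C:5](C(F)(F)F)=[CH:8]2`

Take the two bonds C6-C3 and C9-O1 in `C[C:2]1=[C:7](C(F)(F)F)[C@H:6]2[C:3](=O)[O:1][C@@H:9]1[C:5](C(F)(F)F)=[CH:8]2>>O=[C:3]=[O:1].C[c:2]1[cH:9][c:5](C(F)(F)F)[cH:8][cH:6][c:7]1C(F)(F)F`: what has to happen to them? Both break, and the drawing shows no new bond between atoms that were apart. What stands on each side? On the left stands one molecule, `C[C:2]1=[C:7](C(F)(F)F)[C@H:6]2[C:3](=O)[O:1][C@@H:9]1[C:5](C(F)(F)F)=[CH:8]2`. On the right stand two: carbon dioxide, `O=C=O`, and a benzene ring carrying one methyl group and two trifluoromethyl groups, `Cc1cc(C(F)(F)F)ccc1C(F)(F)F`. As drawn, from left to right, this step is a retro-Diels-Alder loss of carbon dioxide from the bicyclic adduct of a 2-pyrone and an alkyne.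

Now walk round the reactant with me. Where are the two breaking bonds anchored? C6 and C9 are the bridgeheads, and each carries one hydrogen. Three bridges of two atoms run between them. One is C7 and C2, joined by a double bond. One is C8 and C5, also joined by a double bond. The third is C3 and O1, the ester group, with a carbonyl oxygen on C3. You can check this from each bridgehead: C6 is bonded to C3, C7 and C8, while C9 is bonded to O1, C2 and C5.

What sits at the reacting atoms? C6 and C9 bear hydrogen and ring atoms alone, so you have to look one bond further out for the substituents. C7, next to C6, carries a trifluoromethyl group. C8, also next to C6, carries a hydrogen. C5, next to C9, carries the second trifluoromethyl group, and C2, also next to C9, carries the methyl group.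

What becomes of each part? The ester bridge leaves as one unit. C3 keeps its carbonyl oxygen, and O1-C3 rises to a double bond, which gives carbon dioxide. The carbocycle of the reactant, six-membered as drawn, becomes the benzene ring of the product. Around that ring, C6-C7, C6-C8, C5-C9 and C9-C2 gain double-bond character. C7-C2 and C8-C5 start as drawn double bonds and end as bonds of the benzene ring. And the substituents? They stay where they were: in the product the methyl group on C2 stands next to the trifluoromethyl group on C7, and C9, with its hydrogen, lies between C2 and C5.

A bond's progress is the share made of its change in Wiberg bond order from end to end of the path; the energies, electronic, in the gas phase, at B3LYP-D3(BJ)/def2-SVP, count from the minimum at the reactant end of the path. 18.0 kcal/mol up to the saddle point, -51.5 kcal/mol from end to end of the path. The saddle point has C6-C3 at 1.79 Å (bond order 0.60) and C9-O1 at 1.91 Å (bond order 0.46). At the saddle point the two breaking bonds have come 41% of their way on the mean; its class, 372 steps computed alike, has a median of 39%, with eight of ten from 36% to 41%: this step lies at the upper edge of that span, within a point of its end. Halved at the median of their reaction energies, -53.4 kcal/mol, these steps show a median of 39% at the saddle points of the more downhill half and of 39% in the other half: within a point of each other: in this class the two halves do not part; this step is of the less downhill half. Three classes, computed alike and ordered by their median reaction energies, each with that median and, behind it, the median of how far the bonds have come at its saddle points: this step's class, 372 steps: -53.4 kcal/mol, 39%; a 1,3-dipolar cycloaddition of a nitrile oxide to an alkene, 1,493 steps: -34.6 kcal/mol, 26%; a [3,3]-sigmatropic shift of an allylic azide (Winstein rearrangement), 72 steps: +3.5 kcal/mol, 52%. Over the steps of this step's class the bond in C6-C3's place is the further along at the saddle point in 0 of every 100, the one in C9-O1's place in 83; in 17 the two are level or no call can be made; in this step C9-O1 is the further along. In this step's class the bonds have come within 3 points of the class's median in eight of ten or more of the steps: so much to allow for on a next step of the class. At the more reliable ωB97M-V/def2-TZVP the median reaction energy for the 1,3-dipolar cycloaddition of a nitrile oxide to an alkene would be about -45 kcal/mol in place of -34.6 kcal/mol.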